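`[H]/[N:9]=[C:6](\N)C[CH:2](N)[OH:8]`

Two bonds must be made, C6-H2 and N9-H8, and two must be broken, C2-H2 and O8-H8. The reactant `[H]/[N:9]=[C:6](\N)C[CH:2](N)[OH:8]` carries a hydroxyl group and an amino group on C2, and one methylene carbon links C2 to the amidine carbon C6, which is doubly bonded to N9. In the product `N[CH:6](C[C:2](N)=[O:8])[NH2:9]` the hydrogen H8 has passed from O8 to N9 and the hydrogen H2 has passed from C2 to C6. As drawn, C2-O8 rises to a double bond, giving an amide, and C6-N9 drops to a single bond, leaving C6 with two amino groups. The reacting atoms C2, O8, H8, N9, C6 and H2 form a ring of six atoms at the transition state. Three questions are open. Do the two hydrogens move at once or one after the other? Where on the path does the transition state lie? How high is the barrier?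

Two conventions are needed for the walk along the path: the bond orders are of Wiberg's kind, in the IAO basis, and what follows is electronic energy at B3LYP-D3(BJ)/def2-SVP in the gas phase wherever nothing else is named, with each barrier counted from the minimum at the reactant end of the path.

The place to look on the reactant side is the pair of bonds that hold H8, set against the pair that hold H2. In the calculation, at 26% of the stretch of the path in which the bonds change the electronic energy at B3LYP-D3(BJ)/def2-SVP in the gas phase is 31.0 kcal/mol above the minimum at the reactant end of the path, with C6-H2 at 2.19 Å (bond order 0.01), N9-H8 at 1.18 Å (0.58), C2-H2 at 1.16 Å (0.85), O8-H8 at 1.45 Å (0.31). For the transfer of H8 between the two heteroatoms, along the path O8-H8 and N9-H8 change together. Its place on the path is given by two marks: O8-H8 reaches half of its change at 20% of the stretch of the path in which the bonds change, and N9-H8 reaches half of its change at 21% of that stretch.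

The hydrogen on carbon is the next thing to follow. H2 has to leave C2 and reach C6 across the ring, and the two lengths to watch are those from H2 to each carbon. On the product side of the summit, at 79% of the stretch of the path in which the bonds change the electronic energy at B3LYP-D3(BJ)/def2-SVP in the gas phase is 36.2 kcal/mol above the minimum at the reactant end of the path, with C6-H2 at 1.54 Å (bond order 0.57), N9-H8 at 1.03 Å (0.81), C2-H2 at 1.82 Å (0.15), O8-H8 at 1.76 Å (0.09).

Where does the summit itself lie between these two points? According to the computed path, the transition state comes at 59% of the stretch of the path in which the bonds change. Measured by the bonds themselves, judged by how far the bond changes have come, the transition state is late.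

What is the sequence of the two hydrogen transfers? For the breaking bonds, along the path C2-H2 lags behind O8-H8. For the forming bonds, along the path C6-H2 lags behind N9-H8. Is there a resting point between the two transfers? As to the profile, the path has a single stage.

The height remains. The path followed above has a barrier in electronic energy above the minimum at the reactant end of the path at B3LYP-D3(BJ)/def2-SVP in the gas phase that comes to 46.0 kcal/mol. A single-point energy on the same geometries yields a barrier in electronic energy above the minimum at the reactant end of the path at ωB97M-V/def2-TZVP//B3LYP-D3(BJ)/def2-SVP in the gas phase that comes to 51.7 kcal/mol.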